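How close can someone come to the barrier and the transition state of this step with nothing but the structures in hand?

Let us begin with what the forecaster could see, and what not. It had the structures in front of it, the bonds that change, the level, the medium and the question, and it could see no number of the calculation. The step it faced was this: `C[Si](C)(C)[N:3]=[N+:4]=[N-:7].C/[CH:8]=[CH:6]\C=O>>C[Si](C)(C)[N:3]1[N:4]=[N:7][C@@H:8](C)[C@H:6]1C=O`. As drawn, from left to right, this step is a 1,3-dipolar cycloaddition of an azide to an alkene. Partner A is `C[Si](C)(C)[N:3]=[N+:4]=[N-:7]`, which bears N3, N4 and N7, and partner B is `C/[CH:8]=[CH:6]\C=O`, which bears C6 and C8.

Read the drawing with me. N3 carries the silicon atom with its three methyl groups, C6 carries the aldehyde group, and C8 carries a methyl group. The new bonds N3-C6 and N7-C8 form, and a ring of five atoms closes: N3, N4, N7, C8 and C6. N3-N4 drops to a single bond, and so does C6-C8.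

From there the forecaster argued by polarity. The forecaster mistook the terminal nitrogen N7 for the nucleophilic end of partner A, though in an azide that end is the substituted nitrogen, here N3. It judged that C8 should be the electrophilic site of partner B. On that basis the forecaster expected the strongest overlap to develop between N7 and C8, and it reasoned that this bond should be noticeably the shorter of the two at the transition state. The forecaster thought that the aldehyde group would lower the barrier, and it assumed that the silyl group would do little to help. It argued that both bonds should still be long against the product at the saddle point, and it concluded that the transition state would be central.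

Now to the calculation, one item at a time. The saddle point comes with a single imaginary frequency of 437i cm-1, and along the path the bonds change in one stage. Of the stretching of the two forming bonds in the imaginary mode, N7-C8 makes up 63%.

The optimised geometry has an N3-C6 distance of 2.11 Å at the transition state. The forecast of 2.40 Å for N3-C6 turned out 0.29 Å too long. The remaining forming bond shows an N7-C8 distance of 1.99 Å. The forecast of 2.12 Å for N7-C8 turned out 0.13 Å too long, which counts as a hit. The finished ring has an N3-C6 distance of 1.47 Å at the product end of the path and an N7-C8 distance of 1.49 Å.

Next comes a second measure. By bond order is meant the Wiberg bond order in the IAO basis, by charge the IAO charge, at B3LYP-D3(BJ)/def2-SVP. In the forming pair one finds N3-C6 with a bond order of 0.35 at the transition state and N7-C8 with a bond order of 0.47. Among the bonds already present, the calculation has N3-N4 with a bond order of 1.50, C6-C8 with a bond order of 1.39 and N4-N7 with a bond order of 1.99. N3-C6 stands at 36% of its change in bond order, and N7-C8 stands at 47% of its change in bond order. The two forming bonds have made 42% of their change in bond order on average. That brings us to where the saddle point lies on the path. The blind forecast that the transition state would be central holds: the saddle point is central.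

On the frontier orbitals of the two partners, the gap from the HOMO of partner B to the LUMO of partner A at B3LYP-D3(BJ)/def2-SVP, 6.8 eV, is larger than the gap from the HOMO of partner A to the LUMO of partner B at B3LYP-D3(BJ)/def2-SVP, 5.4 eV.

The height of the climb remains. What follows is electronic energy at M06-2X/def2-TZVP on geometries from B3LYP-D3(BJ)/def2-SVP in the gas phase, with each barrier counted from the separated molecules, wherever nothing else is named. For the step as a whole there is a reaction energy of -19.5 kcal/mol at M06-2X/def2-TZVP//B3LYP-D3(BJ)/def2-SVP in the gas phase, in electronic energy, between the separate, relaxed molecules of the two sides. For the climb to the saddle point, keeping the structures of the saddle point and of the minima on both sides as B3LYP-D3(BJ)/def2-SVP gave them, the barrier in electronic energy above the separated molecules in the gas phase is 14.4 kcal/mol at B3LYP-D3(BJ)/def2-SVP, 21.8 kcal/mol at B3LYP/6-31G(d), 17.2 kcal/mol at PBE0-D3(BJ)/def2-TZVP, 19.4 kcal/mol at ωB97X-D/6-311+G(d,p) and 22.2 kcal/mol at M06-2X/def2-TZVP. The blind forecast of 20.5 kcal/mol for the barrier in electronic energy above the separated molecules at M06-2X/def2-TZVP//B3LYP-D3(BJ)/def2-SVP in the gas phase turned out 1.7 kcal/mol too low, which counts as a hit.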